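The forecaster could see the structures, the bonds that change, the level, the medium and what was asked. It could see no number of the calculation. The reaction as drawn is `CC(C)(C)[N+:8](=[CH2:6])[O-:4].N#CC[C:1]#[CH:9]>>CC(C)(C)[N:8]1[CH2:6][C:1](CC#N)=[CH:9][O:4]1`.

As drawn, from left to right, this step is a 1,3-dipolar cycloaddition of a nitrone to an alkyne.

Partner A is `[CH2:6]=[N+:8]([O-:4])C(C)(C)C`, which bears O4, C6 and N8, and partner B is `[CH:9]#[C:1]CC#N`, which bears C1 and C9. Reading the drawing forward, two bonds form: C6-C1 and O4-C9. The drawn double bond C6-N8 drops to a single bond, and the triple bond C1-C9 becomes a double bond. The product has a five-membered ring of N8, C6, C1, C9 and O4, with the cyanomethyl group on C1 and the tert-butyl group on N8.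

The forecaster reasoned that the cyanomethyl group would neither strongly activate nor strongly deactivate the triple bond. The forecaster judged that the orientation drawn here would be the less favorable one for a terminal alkyne. It concluded that this orientation would lift the barrier somewhat. For the geometry, the forecaster assumed that C6 and C1 would have the better orbital match. It expected C6-C1 to be slightly more advanced than O4-C9. The forecaster expected a central transition state.

In the calculation, along the path the bonds change in one stage. Bond orders are Wiberg bond orders in the IAO basis and charges are IAO charges, at B3LYP-D3(BJ)/def2-SVP.

Take the new carbon-carbon contact. The optimised saddle point has a C6-C1 distance of 2.17 Å at the transition state, on the way to a C6-C1 distance of 1.51 Å at the product end of the path. The blind forecast of 2.18 Å for C6-C1 at the transition state was 0.01 Å too long, which counts as a hit.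

On the oxygen side, the same structure has an O4-C9 distance of 2.07 Å, on the way to an O4-C9 distance of 1.35 Å at the product end of the path. The blind forecast of 2.28 Å for O4-C9 at the transition state was 0.21 Å too long.

What do the frontier orbitals of the separate partners look like? The calculation places the HOMO of partner A at -6.0 eV at B3LYP-D3(BJ)/def2-SVP and the LUMO of partner B at 0.0 eV at B3LYP-D3(BJ)/def2-SVP. For the opposite pairing, it places the HOMO of partner B at -8.1 eV at B3LYP-D3(BJ)/def2-SVP and the LUMO of partner A at -0.6 eV at B3LYP-D3(BJ)/def2-SVP. The gap from the HOMO of partner A to the LUMO of partner B at B3LYP-D3(BJ)/def2-SVP, 6.1 eV, is smaller than the gap from the HOMO of partner B to the LUMO of partner A at B3LYP-D3(BJ)/def2-SVP, 7.5 eV. Charge at the saddle point moves in the matching sense: partner A has given up 0.07 e of charge at the transition state, and partner B has taken up 0.07 e of charge at the transition state.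

Next come the bonds of the old framework. At the saddle point they show a bond order of 1.41 for C6-N8 at the transition state, a bond order of 2.47 for C1-C9 and a bond order of 1.23 for N8-O4.

How far have the two new bonds come? The same structure carries a bond order of 0.35 for C6-C1 and a bond order of 0.35 for O4-C9. C6-C1 has made 35% of its change in bond order, and O4-C9 has made 31% of its change in bond order. The two forming bonds have made 33% of their change in bond order on average. The blind forecast that the transition state would be central does not hold: the saddle point is early.

That leaves the energies. Energies are given in electronic energy at ωB97M-V/def2-TZVP//B3LYP-D3(BJ)/def2-SVP in the gas phase and a barrier is counted from the complex of the two partners, unless something else is named. The step as a whole comes with a reaction energy of -44.8 kcal/mol in electronic energy between the minima at the two ends of the path at ωB97M-V/def2-TZVP//B3LYP-D3(BJ)/def2-SVP in the gas phase. The path to that product crosses the saddle point with a barrier that comes to 18.2 kcal/mol in electronic energy above the complex of the two partners at ωB97M-V/def2-TZVP//B3LYP-D3(BJ)/def2-SVP in the gas phase. The blind forecast of 17.5 kcal/mol for the barrier in electronic energy above the complex of the two partners at ωB97M-V/def2-TZVP//B3LYP-D3(BJ)/def2-SVP in the gas phase was 0.7 kcal/mol too low, which counts as a hit.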